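What does this step look like from the structures alone, `[CH2:7]1C[C@](O)([C@@H]2C[C@H](C(C)=C)CC[C@]2([C@H:9]1[O:4][C:8](=[O:3])C)C)C>>[C@@]12([CH:9]=[CH:7]C[C@@](O)(C)[C@@H]1C[C@H](C(=C)C)CC2)C.[O:4]=[C:8](C)[OH:3]`, and what does the calculation make of it?

The forecaster pictured the carbonyl oxygen O3 reaching around to H7 on C7 through a cyclic transition state, with C9-O4 breaking in the same act. Read left to right, the step is a loss of acetic acid from an acetate. Read off the drawing, the reactant carries the acetate on C9 through O4, and C7 is the ring carbon beside C9 that bears H7. O3-H7 forms, C9-O4 and C7-H7 break, C8-O3 turns into a single bond, O4-C8 becomes double, and C7-C9 becomes a double bond.

Now let us follow the reasoning. The forecaster reasoned that no reagent would help in the gas phase, so it expected one concerted but asynchronous step. It expected C9-O4 cleavage to run ahead of proton transfer. It thought C9 should take on noticeable cationic character and the acetate fragment partial negative charge. The forecaster argued that a secondary C9 should stabilise that positive charge. Flattening at C9 should also ease the contact between the acetate group and the angular methyl group. It judged that H7 could reach O3 with no serious distortion. A missing zero-point correction should push the barrier slightly up, while the secondary centre and that easing should pull it down.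

The forecaster inferred a strongly stretched C9-O4 bond from that early cleavage. It expected O3-H7 to be substantially formed but longer than a normal hydroxyl bond, with H7 somewhat nearer O3 than C7.

Now for the calculation. The source of both energies and geometries is OrbMol v2, which is a neural network potential. The potential stands in for ωB97M-V with def2-TZVPD. A small network taught on related steps at the potential's target DFT level corrected each electronic energy. The scale is gas-phase electronic energy, from the reactant-side minimum.

The climb comes out as a barrier of 44.3 kcal/mol. The blind guess of 46.0 kcal/mol for the barrier lies 1.7 kcal/mol over the calculated value. The step also carries an energy change of 4.5 kcal/mol from the first minimum to the last, where the products stay together as one complex. The path began from a single initial conformer.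

Turn to the carbon-oxygen bond that breaks. The optimised structures have a C9-O4 distance of 1.46 Å at the reactant end and C9-O4 at 2.16 Å at the transition state. The forecast of 2.15 Å for C9-O4 is 0.01 Å shorter than the calculated value.

The carbon-hydrogen bond comes next, with a C7-H7 length of 1.09 Å at the reactant end of the path and C7-H7 at 1.25 Å in the transition structure.

The bond orders are of Wiberg's kind, by GFN2-xTB. The three bonds drawn as breaking or forming carry a bond order of 0.22 for C9-O4 in the transition structure, a bond order of 0.52 for C7-H7 and a bond order of 0.28 for O3-H7. The two bonds from C8 to oxygen and the ring bond C7-C9 show a bond order of 1.41 for C8-O3, a bond order of 1.50 for O4-C8 and a bond order of 1.37 for C7-C9.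

What remains is the bond that forms. The calculation places O3-H7 at 0.98 Å in the path's last minimum and O3-H7 at 1.41 Å in the transition structure. The forecast of 1.26 Å for O3-H7 is 0.15 Å shorter than the calculated value. The guess that H7 would lie nearer O3 than C7 did not hold, as it is nearer C7 in the transition structure. Electronic energies include no zero-point energy, while a hydrogen moves in this step.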